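`O=[N+]([O-])c1cccc([N:7]=[N+:8]=[N-:3])c1.NC(=O)[CH:9]=[CH2:4]`

Two bonds have to be made, N7-C9 and N3-C4, and both are missing on the left of this scheme: `O=[N+]([O-])c1cccc([N:7]=[N+:8]=[N-:3])c1.NC(=O)[CH:9]=[CH2:4]>>NC(=O)[C@@H:9]1[N:7](c2cccc([N+](=O)[O-])c2)[N:8]=[N:3][CH2:4]1`. The step drawn here, read from left to right, is a 1,3-dipolar cycloaddition of an azide to an alkene.

Take the partners one at a time. The azide `[N-:3]=[N+:8]=[N:7]c1cccc([N+](=O)[O-])c1` is a benzene ring carrying the azide group and a nitro group, with one ring carbon between the two carbons that bear them. In the azide group, N7 is the nitrogen bonded to the ring, N8 is the central nitrogen with the formal plus charge, and N3 is the end nitrogen with the formal minus charge and no substituent. The alkene `[CH2:4]=[CH:9]C(N)=O` is acrylamide. C9 is the alkene carbon that bears one hydrogen and the primary amide group, so the amide carbonyl carbon stands directly next to a reacting atom. C4 is the methylene end of the alkene and bears two hydrogens.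

Now follow the atoms across the arrow. N7 bonds to C9, so the nitrogen with the aryl ring ends up joined to the carbon with the amide. N3 bonds to C4, so the bare end of the azide ends up on the methylene carbon. Every atom of both partners stays in the product, and nothing is drawn as breaking away. The changes in the old bonds are changes of order: C9-C4 drops to a single bond, and N7-N8 drops to a single bond. The link between N3 and N8 is drawn double on both sides.

The product `NC(=O)[C@H:9]1[CH2:4][N:3]=[N:8][N:7]1c1cccc([N+](=O)[O-])c1` has a ring of five atoms, three nitrogens and two carbons. N7 keeps its aryl ring, with the nitro group still in place on it. C4 is now a ring methylene. C9 carries the amide group and one hydrogen, and it is drawn with one configuration. The formal charges on N8 and N3 are gone.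

In the calculation, the reacting atoms at the saddle point form a ring of five atoms, and the amide carbonyl group there is s-cis to the reacting C9-C4 double bond. How far have N7-C9 and N3-C4 come at that point?

At B3LYP-D3(BJ)/def2-SVP in the gas phase: electronic energies, counted from the complex of the two partners; a bond's progress is the share made of its change in Wiberg bond order between the path's two ends. The barrier comes to 18.9 kcal/mol, the reaction energy to -18.7 kcal/mol. At the saddle point N7-C9 measures 2.21 Å (bond order 0.29) and N3-C4 measures 2.01 Å (bond order 0.44). On the mean the two forming bonds have come 37% of their way at the saddle point; the 434 steps of its class computed alike show a median of 35%, eight of ten between 26% and 39%: this step lies inside that span. Cut in two at their median reaction energy, -21.0 kcal/mol, these steps part so: the more downhill half has its saddle points at a median of 34%, the other half at 37%: in this class the bonds have come less far at the saddle points of the more downhill steps; this step is of the less downhill half. Three classes computed alike, in the order of their median reaction energies, each with that median and with the median of how far the bonds have come at its saddle points: 405 steps of the kind a 1,3-dipolar cycloaddition of a sulfine (a thiocarbonyl oxide) to an alkyne: -57.5 kcal/mol, 30%; this step's own class, 434 steps: -21.0 kcal/mol, 35%; 45 steps of the kind a loss of dihydrogen from a cyclohexa-1,4-diene to an arene: -3.4 kcal/mol, 47%. On a next step of this step's class allow for 9 points to either side of the class's median: eight of ten or more of its steps lie within that; less far the more downhill that next step is. At the more reliable ωB97M-V/def2-TZVP the median reaction energy for the 1,3-dipolar cycloaddition of a sulfine to an alkyne would be about -50 kcal/mol in place of -57.5 kcal/mol.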